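The bonds to be made and broken are named by the labels of the reaction `CC(=O)c1ccc([Se@:8]([CH2:3][CH3:7])=[O:6])cc1>>[CH2:7]=[CH2:3].CC(=O)c1ccc([Se:8][OH:6])cc1`. As drawn, from left to right, this step is a selenoxide syn elimination. H7-O6 is the one new bond, H7-C7 and C3-Se8 are the two bonds that break, C7-C3 rises to a double bond, and Se8-O6 drops to a single bond. The reactant is built around the selenium atom Se8, which carries three groups as drawn: an ethyl group, the oxygen O6 joined by a double bond, and a six-membered aromatic ring. An acetyl group stands on that ring, para to Se8. The ethyl group is the part of the molecule that comes apart. Its methylene carbon C3 is bonded to Se8 and bears two hydrogens, and its methyl carbon C7 bears three hydrogens, one of which is the named H7. Neither carbon has any other substituent. The five reacting atoms are linked in the chain O6, Se8, C3, C7, H7, and the two ends of that chain, O6 and H7, are the atoms of the new bond. The ring and the acetyl group hold none of the changing bonds, and the ring stays on Se8. One molecule gives two: ethene, `[CH2:7]=[CH2:3]`, with two hydrogens on each carbon of the new double bond C7-C3, and the selenenic acid `CC(=O)c1ccc([Se:8][OH:6])cc1`, in which Se8 bears the ring and a hydroxyl group made of O6 and the former H7. Electronic energies in the gas phase, barriers from the reactant at its lowest located minimum; both levels on geometries from B3LYP-D3(BJ)/def2-SVP. +0.3 kcal/mol: by so much this step's barrier moves from B3LYP/def2-SVP, 18.3 kcal/mol, to B3LYP-D3(BJ)/def2-SVP, 18.6 kcal/mol. That move has a median of +0.7 kcal/mol in its class (62 steps computed alike) and runs from +0.1 kcal/mol to +1.1 kcal/mol in eight of ten: this step lies inside that span. In eight of ten or more of these steps the class's median, added to the barrier at B3LYP/def2-SVP, gave the barrier at B3LYP-D3(BJ)/def2-SVP to within 0.6 kcal/mol: on a next step of the class computed alike allow for that much. For this step too the sum came within the allowance: 19.0 kcal/mol, 0.4 kcal/mol from its barrier at B3LYP-D3(BJ)/def2-SVP; with nothing added the two barriers lie 0.3 kcal/mol apart; this step is one of the 62 steps counted. With the geometries unchanged, a better level, ωB97M-V/def2-TZVP, gives this step a barrier of 26.4 kcal/mol.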